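The structures in `c1(N)c[n:9]cc(Nc2ccc(cc2)Oc2ccc(cc2)C(F)(F)F)n1.[CH3:5][Br:8]>>n1c(Nc2ccc(Oc3ccc(cc3)C(F)(F)F)cc2)c[n+:9](cc1N)[CH3:5].[Br-:8]` show what stands around the reacting atoms. N9 is a ring nitrogen with no substituent, and both of its ring neighbours are carbons that carry hydrogen. The amino group and the arylamino group sit on the two carbons flanking the other ring nitrogen, and the aryl group of the latter carries, through an ether oxygen, a further benzene ring with a trifluoromethyl group. C5 is a methyl carbon bonded to Br8. In the product N9 bears C5 and a formal positive charge, and Br8 stands apart as bromide: N9-C5 forms and C5-Br8 breaks.

The change drawn is a substitution of halide by the ring nitrogen of a pyridine-type heteroarene.

How high is the barrier of this step, and which number deserves that name? What does the kind of energy do to it, and what does the zero of the count do? The zero is the separated molecules, with gas-phase electronic energy, except where stated. Behind geometries and energies stands a neural network potential named OrbMol v2. The computation gives a barrier of 29.0 kcal/mol, in electronic energy, above the separate molecules. The barrier is that of a single initial conformer.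

Now the kind of energy. In the treatment of low modes after Grimme, the entropy of each vibration lies between that of a harmonic oscillator and that of a free rotor, closer to the rotor the softer the vibration, while zero-point energy and enthalpy stay harmonic. The barrier counted from the separate molecules grows by 11.6 kcal/mol when free energy (Grimme's treatment of low modes, 1 atm and 298 K) replaces electronic energy. The step then carries a barrier of 40.6 kcal/mol, in free energy, above the isolated molecules.

With two partners the count has two possible zeros, and what does the second one do to the number? The second zero carries a barrier of 31.2 kcal/mol, in electronic energy, above the two partners' complex. From the complex of the two partners the electronic barrier is 2.2 kcal/mol higher than from the separate molecules. In free energy, its counterpart is a barrier of 33.6 kcal/mol, in free energy, above the complex of both partners. The potential imitates ωB97M-V with def2-TZVPD.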